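`O=[C:8]=[C:3](Cl)Cl.ClC(Cl)=[C:1]=[O:6]`

Both partners in this fork are the same molecule, `O=C=C(Cl)Cl`: a terminal carbon carrying two chlorines, doubly bonded to a central carbon that is itself doubly bonded to oxygen. The chlorines therefore sit on the terminal carbon, next to the central carbon and away from the oxygen. In one molecule the terminal carbon is C3 and the central carbon is C8. In the other molecule the central carbon is C1 on both paths.

Two bonds form in each path, and one of them is common to both: C3-C1 joins the dichlorinated carbon of one molecule to the central carbon of the other. The paths part at the remaining new bond. On the lactone-type path, `O=[C:8]=[C:3](Cl)Cl.ClC(Cl)=[C:1]=[O:6]>>O=[C:8]1[C:3](Cl)(Cl)[C:1](=C(Cl)Cl)[O:6]1`, the new bond C8-O6 closes the ring onto the oxygen O6 attached to C1. On the dione-type path, `O=[C:8]=[C:3](Cl)Cl.O=[C:1]=[C:2](Cl)Cl>>O=[C:8]1[C:3](Cl)(Cl)[C:1](=O)[C:2]1(Cl)Cl`, the new bond C8-C2 closes the ring onto the dichlorinated carbon C2 attached to C1. C3-C8 drops to a single bond on both paths. C1-O6 drops to a single bond on the lactone-type path, and C2-C1 does so on the dione-type path. The drawn products differ accordingly. `O=C1OC(=C(Cl)Cl)C1(Cl)Cl` is a four-membered ring holding one oxygen, with one carbonyl group and an exocyclic dichloromethylene group. `O=C1C(Cl)(Cl)C(=O)C1(Cl)Cl` is a four-membered ring of carbon alone, with two carbonyl groups.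

The forecaster reasoned that the chlorines would govern the choice between the two closures. It reasoned that they would weaken each terminal carbon as a donor and strengthen each central carbon as an acceptor. The forecaster argued that both new bonds of the dione-type path would exploit that acceptor character in a symmetric, mutually reinforcing way. The lactone-type closure would rely on O6, and the forecaster judged that this oxygen would be a poor nucleophile once chlorines had drained its ketene. The exocyclic dichloromethylene group was thought to offer the forming ring no stabilization. The forecaster expected that the dione-type path would have the lower barrier, and it guessed a definite size for the gap.

What follows is electronic energy at ωB97M-V/def2-TZVP on geometries from B3LYP-D3(BJ)/def2-SVP in the gas phase wherever nothing else is named, with each barrier counted from the separated molecules. The blind forecast that the dione-type ketene dimer path would have the lower barrier holds: the barrier in electronic energy above the separated molecules at ωB97M-V/def2-TZVP//B3LYP-D3(BJ)/def2-SVP in the gas phase on the dione-type ketene dimer path, 13.0 kcal/mol, is lower than that on the lactone-type ketene dimer path, 20.0 kcal/mol. On the size of the separation, the blind forecast of 3.0 kcal/mol for the gap by which the dione-type ketene dimer path would lie below the other, both barriers taken in electronic energy above the separated molecules at ωB97M-V/def2-TZVP//B3LYP-D3(BJ)/def2-SVP in the gas phase, came out 4.0 kcal/mol too small.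

Each path can now be followed to its saddle point. Charges are IAO charges and bond orders are Wiberg bond orders in the IAO basis, at B3LYP-D3(BJ)/def2-SVP. The transition state is early in both paths. Take the closure through oxygen: C8-O6 stands at 8% of its change in bond order at the transition state of the lactone-type ketene dimer path, and at the transition state of the lactone-type ketene dimer path, C3-C1 is further along than C8-O6. That path has a barrier of 16.8 kcal/mol in electronic energy above the separated molecules at B3LYP-D3(BJ)/def2-SVP in the gas phase on the lactone-type ketene dimer path. Take the all-carbon closure in the same way: C8-C2 stands at 4% of its change in bond order at the transition state of the dione-type ketene dimer path, and at the transition state of the dione-type ketene dimer path, C8-C2 is less advanced than C3-C1. That path has a barrier of 7.8 kcal/mol in electronic energy above the separated molecules at B3LYP-D3(BJ)/def2-SVP in the gas phase on the dione-type ketene dimer path.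

Side by side, the dione-type ketene dimer path is favoured over the lactone-type ketene dimer path, of the paths computed, and the barrier in electronic energy above the separated molecules at ωB97M-V/def2-TZVP//B3LYP-D3(BJ)/def2-SVP in the gas phase of the dione-type ketene dimer path lies 7.0 kcal/mol below that of the lactone-type ketene dimer path.

Which features of the two saddle points differ? The bond they share is one place to look: the share of its change in bond order that C3-C1 has made at the transition state of the dione-type ketene dimer path, 51%, is larger than that at the transition state of the lactone-type ketene dimer path, 45%. On the atoms of that shared bond, the two paths are about the same in the charge on C3 and the charge on C1, all at the transition state. C8 receives the closing atom on both paths: the charge on C8 at the transition state of the dione-type ketene dimer path, 0.50 e, is more negative than that at the transition state of the lactone-type ketene dimer path, 0.53 e. The closing atoms themselves are different elements, and the calculation has O6 with a charge of -0.42 e at the transition state of the lactone-type ketene dimer path, beside C2 with a charge of -0.25 e at the transition state of the dione-type ketene dimer path.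

The two drawn products remain to be compared. The reaction energy in electronic energy between the separate, relaxed molecules of the two sides at ωB97M-V/def2-TZVP//B3LYP-D3(BJ)/def2-SVP in the gas phase on the lactone-type ketene dimer path, -44.2 kcal/mol, is lower than that on the dione-type ketene dimer path, -39.6 kcal/mol.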